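What sits on the reacting atoms, and on their neighbours? You can read that straight off the drawing, `C[Si](C)(C)C[CH2:4][C:6][O:9]C>>C[Si](C)(C)C/[CH:4]=[CH:6]\[O:9]C`. The step drawn here, read from left to right, is a 1,2-shift of hydrogen in a singlet carbene. Start on the left, with `C[O:9][C:6][CH2:4]C[Si](C)(C)C`. C6 is the carbene carbon: it has just two neighbours, O9 of a methoxy group and C4, and it carries no hydrogen. C4 is a methylene carbon with H4 and a second hydrogen on it, and its remaining bond runs to another methylene carbon, which bears the trimethylsilyl group. Now turn to the right side, `C[O:9]/[CH:6]=[CH:4]\C[Si](C)(C)C`. What is this molecule? It is an alkene, with C4 and C6 as its two alkene carbons. Which bonds differ? H4 passes from C4 to C6: H4-C6 is the new bond, and H4-C4 is gone. C4-C6 rises to a double bond. Beside H4, C6 bears the methoxy group, while C4 bears the second hydrogen and the trimethylsilylmethyl group. Only the level of the energy changes: the geometries are those of B3LYP-D3(BJ)/def2-SVP; the energies are electronic, in the gas phase; reaction energies are differences between the reactant and the product, each at its lowest located minimum. This step's reaction energy reads -43.8 kcal/mol at M06-2X/def2-TZVP and -41.2 kcal/mol at ωB97M-V/def2-TZVP, a shift of +2.6 kcal/mol. Within the class, over 117 counted steps, the shift has a median of +2.5 kcal/mol, eight of ten from +1.8 kcal/mol to +3.1 kcal/mol; this step is among those counted and lies inside that span. For a further step of this class, the reaction energy at ωB97M-V/def2-TZVP is estimated as the one at M06-2X/def2-TZVP plus 2.5 kcal/mol, allowing 0.7 kcal/mol, as far as that span reaches from the median; that margin is on the change of level alone. For this step the rule yields -43.8 kcal/mol plus 2.5 kcal/mol, that is -41.3 kcal/mol, where ωB97M-V/def2-TZVP gives -41.2 kcal/mol; 0.1 kcal/mol apart, inside the margin.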